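`CC(=O)[N-:6][N+:5](C)=[CH2:1].COC(OC)[C:7]#[CH:2]>>COC(OC)[C:7]1=[CH:2][N:6](C(C)=O)[N:5](C)[CH2:1]1`

`CC(=O)[N-:6][N+:5](C)=[CH2:1].N#CC[C:7]#[CH:2]>>CC(=O)[N:6]1[N:5](C)[CH2:1][C:7](CC#N)=[CH:2]1`

As drawn, from left to right, either reaction is a 1,3-dipolar cycloaddition of an azomethine imine to an alkyne.

Both the dimethoxymethyl member and the cyanomethyl member start from the same azomethine imine. It is a three-atom chain: the methylene carbon C1 is double-bonded to N5, which carries a methyl group and the positive charge, and N5 is joined to N6, which carries an acetyl group and the negative charge. The partner in each case is a terminal alkyne, with C7 triple-bonded to C2 and a hydrogen on C2. The same two bonds form in both members: C1-C7 joins the methylene carbon to the substituted alkyne carbon, and N6-C2 joins the acetylated nitrogen to the alkyne carbon bearing the hydrogen. C1-N5 drops to a single bond, and C7-C2 drops to a double bond. The one change is the group on C7, and C7 is an atom that gains a bond. In the dimethoxymethyl member, that group is a carbon carrying one hydrogen and two methoxy groups; in the cyanomethyl member, it is a methylene carbon carrying a cyano group. Each product is a neutral five-membered ring with two nitrogens side by side and one carbon-carbon double bond. The varied group stays on C7, and C1 is the ring methylene between N5 and C7.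

One set of geometries, from the gas phase, serves both media; the barriers are given in electronic energy, all of them at B3LYP-D3(BJ)/def2-SVP; a barrier means, for both members, the height above the separated molecules; a gap is called only where it is larger than 1.0 kcal/mol.

In the gas phase one finds a barrier of 4.5 kcal/mol for the dimethoxymethyl member and of 6.1 kcal/mol for the cyanomethyl member; between the two lies a gap of 1.6 kcal/mol, the dimethoxymethyl member being the lower.

The barriers in a conductor-like polarizable continuum model of acetonitrile are 7.7 kcal/mol for the dimethoxymethyl member and 9.8 kcal/mol for the cyanomethyl member; the gap is 2.1 kcal/mol, and the lower barrier is the dimethoxymethyl member's.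

Going from the gas phase to the conductor-like model of acetonitrile, the barrier of the dimethoxymethyl member moves by +3.2 kcal/mol, that of the cyanomethyl member by +3.7 kcal/mol; with its sign, as the cyanomethyl member's barrier less the dimethoxymethyl member's, the gap reads +1.6 kcal/mol and then +2.1 kcal/mol: a move of 0.5 kcal/mol.

Over 150 counted pairs, made of 171 reactions of this class, the sizes of the moves have these medians: 3.3 kcal/mol for a barrier, 0.6 kcal/mol for a gap; for eight of ten gaps the move is 1.2 kcal/mol or less; where the gap is called in the gas phase, in 104 pairs, the order holds in the conductor-like model of acetonitrile in 83, turns in none and is too close to call in 21; the class's count takes in this pair too.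

Should a further pair of this class come up, take the gap in the gas phase as the estimate of the gap in the conductor-like model of acetonitrile, usually to within 1.2 kcal/mol; a single barrier is another matter: its median move, 3.3 kcal/mol, is at least twice the gap's, 0.6 kcal/mol; these numbers are on the change of medium alone, not on how true the continuum model is.

The gap of this pair moves by 0.5 kcal/mol, which lies within the 1.2 kcal/mol that covers eight cases of ten; the order of the two holds, with the dimethoxymethyl member the lower in the gas phase as in the conductor-like model of acetonitrile.

How often such an estimate holds was counted on some computed cases of the class; for further cases it may hold less often.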